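What stands on the reacting atoms? In `C[C:6](C)=[CH:3]c1ccoc1`, C6 carries two methyl groups, while C3 carries one hydrogen and a furan ring. In `C[C:4]#[N+:8][S-:5]`, C4 carries a methyl group, and N8 stands between C4 and S5. The step as drawn is `C[C:4]#[N+:8][S-:5].C[C:6](C)=[CH:3]c1ccoc1>>C[C:4]1=[N:8][S:5][C:6](C)(C)[C@H:3]1c1ccoc1`.

The step drawn here, read from left to right, is a 1,3-dipolar cycloaddition of a nitrile sulfide to an alkene.

Which bonds change? C4-C3 forms and S5-C6 forms. C3-C6 drops to a single bond. C4-N8 is drawn as a triple bond on the left and a double bond on the right. The product `CC1=NSC(C)(C)[C@H]1c1ccoc1` holds a five-membered ring.

What might one estimate from these structures alone? The forecaster reasoned that the dipole was unstable with a low-lying frontier gap. That should keep the barrier low. The forecaster argued that the extra substitution on the alkene would add to the barrier. It reasoned that a weak pi bond and a fragile dipole would give way to two new single bonds and a carbon-nitrogen double bond in a ring. That change should release a great deal of energy. The forecaster judged the new carbon-sulfur bond comparatively weak, and that should trim the release.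

How high is the barrier? Energies are given in electronic energy at ωB97M-V/def2-TZVP//B3LYP-D3(BJ)/def2-SVP in the gas phase, unless something else is named, and a barrier is counted from the separated molecules. The calculation gives a 10.8 kcal/mol barrier in electronic energy above the separated molecules at ωB97M-V/def2-TZVP//B3LYP-D3(BJ)/def2-SVP in the gas phase. The blind forecast of 13.0 kcal/mol for the barrier in electronic energy above the separated molecules at ωB97M-V/def2-TZVP//B3LYP-D3(BJ)/def2-SVP in the gas phase lies 2.2 kcal/mol over the calculated value.

From where is the climb counted? The two partners also form a complex, and that zero gives a 19.1 kcal/mol barrier in electronic energy above the complex of the two partners at ωB97M-V/def2-TZVP//B3LYP-D3(BJ)/def2-SVP in the gas phase. Counted from the complex of the two partners the barrier in electronic energy at B3LYP-D3(BJ)/def2-SVP in the gas phase is 10.0 kcal/mol higher than counted from the separated molecules. Keep basis-set superposition in mind: with a double-zeta basis, partners that sit close use each other's basis functions, so the complex and the saddle point both come out a few kcal/mol too low relative to the separated molecules.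

What do other levels give for the same saddle point? On the geometries optimised at B3LYP-D3(BJ)/def2-SVP, the saddle point's and those of the minima on both sides, the barrier in electronic energy above the separated molecules in the gas phase comes to 6.6 kcal/mol at B3LYP-D3(BJ)/def2-SVP, 11.1 kcal/mol at M06-2X/6-31G(d), 8.4 kcal/mol at PBE0-D3(BJ)/def2-TZVP and 10.8 kcal/mol at ωB97M-V/def2-TZVP. Each of the two shifts can be stated on its own. Set against B3LYP-D3(BJ)/def2-SVP, M06-2X/6-31G(d)//B3LYP-D3(BJ)/def2-SVP raises the barrier, counted from the separated molecules, by 4.5 kcal/mol, both in electronic energy in the gas phase. In the same way, set against B3LYP-D3(BJ)/def2-SVP, PBE0-D3(BJ)/def2-TZVP//B3LYP-D3(BJ)/def2-SVP raises the barrier, counted from the separated molecules, by 1.8 kcal/mol, both in electronic energy in the gas phase.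

What does a continuum around the molecules do? With acetonitrile, going from the gas phase to a conductor-like polarizable continuum model of acetonitrile at B3LYP-D3(BJ)/def2-SVP, in electronic energy, raises the barrier, counted from the separated molecules, by 4.2 kcal/mol, and going from the gas phase to the SMD (solvation model based on density) continuum model of acetonitrile at B3LYP-D3(BJ)/def2-SVP, in electronic energy, raises the barrier, counted from the separated molecules, by 5.5 kcal/mol. With toluene, going from the gas phase to a conductor-like polarizable continuum model of toluene at B3LYP-D3(BJ)/def2-SVP, in electronic energy, raises the barrier, counted from the separated molecules, by 2.2 kcal/mol, and going from the gas phase to the SMD (solvation model based on density) continuum model of toluene at B3LYP-D3(BJ)/def2-SVP, in electronic energy, raises the barrier, counted from the separated molecules, by 4.1 kcal/mol.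

Where does the step lead? The path ends at a -40.4 kcal/mol reaction energy in electronic energy between the minima at the two ends of the path at ωB97M-V/def2-TZVP//B3LYP-D3(BJ)/def2-SVP in the gas phase. The geometry's own level gives a -30.3 kcal/mol reaction energy in electronic energy between the minima at the two ends of the path at B3LYP-D3(BJ)/def2-SVP in the gas phase. The step also has a -49.3 kcal/mol reaction energy in electronic energy between the separate, relaxed molecules of the two sides at ωB97M-V/def2-TZVP//B3LYP-D3(BJ)/def2-SVP in the gas phase. The blind forecast of -42.0 kcal/mol for the reaction energy in electronic energy between the separate, relaxed molecules of the two sides at ωB97M-V/def2-TZVP//B3LYP-D3(BJ)/def2-SVP in the gas phase lies 7.3 kcal/mol over the calculated value.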